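In the step `COC(=O)[C:1](C#N)=[N+:7]=[N-:2].CN(C)C(=O)[C:5]#[N:3]>>COC(=O)[C@:1]1(C#N)[N:7]=[N:2][N:3]=[C:5]1C(=O)N(C)C`, which bonds change between the labelled atoms, and how far apart do two calculations of its barrier lie?

The diazo compound `COC(=O)[C:1](C#N)=[N+:7]=[N-:2]` has two groups on its diazo carbon C1, a methyl ester group and a cyano group, and C1 carries no hydrogen. From C1 the diazo unit runs to N7, which bears the formal positive charge, and on to the terminal N2, which bears the formal negative charge. The nitrile `CN(C)C(=O)[C:5]#[N:3]` reacts at its triple bond between C5 and N3. N3 is terminal and carries no substituent, and C5 is attached to the carbonyl carbon of a dimethylamide group. The step drawn here, read from left to right, is a 1,3-dipolar cycloaddition of a diazo compound to a nitrile.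

Two bonds form: C1-C5, which joins the diazo carbon to the nitrile carbon, and N2-N3, which joins the terminal nitrogen of the diazo unit to the nitrile nitrogen. C1-N7, a double bond in the diazo compound, drops to a single bond. C5-N3, a triple bond in the nitrile, is a double bond in the product. The triple bond of the cyano group on C1 stands on both sides of the arrow, as do the ester group and the dimethylamide group. New in the product `COC(=O)[C@:1]1(C#N)[N:7]=[N:2][N:3]=[C:5]1C(=O)N(C)C` is a five-membered ring of C1, N7, N2, N3 and C5, which carries no formal charges. C1 is now a ring carbon with four different substituents, the ester group, the cyano group, N7 and C5, and it is drawn as a stereocentre of one definite configuration.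

Both barriers are electronic energies in the gas phase, counted from the separated molecules, on geometries from B3LYP-D3(BJ)/def2-SVP. 29.6 kcal/mol at B3LYP/def2-SVP, 20.1 kcal/mol at B3LYP-D3(BJ)/def2-SVP: this step's barrier moves by -9.5 kcal/mol between the two. Over 44 steps of the class, computed alike, that change has a median of -6.6 kcal/mol; its middle eight tenths run from -8.7 kcal/mol to -5.2 kcal/mol: this step lies under the lower end of that span. In eight of ten or more of these steps the class's median, added to the barrier at B3LYP/def2-SVP, gave the barrier at B3LYP-D3(BJ)/def2-SVP to within 2.1 kcal/mol: on a next step of the class computed alike allow for that much. On this step itself 29.6 kcal/mol with the median added gives 23.0 kcal/mol, 2.9 kcal/mol from the 20.1 kcal/mol at B3LYP-D3(BJ)/def2-SVP: outside that allowance; with nothing added the two barriers lie 9.5 kcal/mol apart; this step is itself among the 44 steps counted.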